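Start with what you can read off the drawing, the groups on and next to the reacting atoms: `Cc1c[n:5]([CH3:1])[n:6]n1>>Cc1c[n:5][n:6]([CH3:1])n1`. A carbon-nitrogen bond forms and a carbon-nitrogen bond breaks: this step and the other members of its class, steps that start from one molecule, taken from two public data sets and computed anew, share this pattern of bonds. In the steps of one class the same bonds change and the same ones share an atom; the members have at most 9 non-hydrogen atoms.

What are you looking at on the left? A triazole: a five-membered ring of two carbons and three nitrogens, with the three nitrogens in an unbroken row. Two methyl groups stand on this ring, one on a ring carbon and the other on the nitrogen at one end of the row. The methyl group on nitrogen is the reacting one: its carbon is C1, which bears three hydrogens and is bonded to N5. What are the neighbours of N5 in the ring? On one side you find a carbon bearing a single hydrogen, and on the other N6. And N6? It is the middle nitrogen of the row and carries no substituent. Its other ring neighbour is the third nitrogen, which is bonded to the ring carbon bearing the other methyl group. Which bonds change? Two, and C1 is in both: C1-N5 breaks and C1-N6 forms. On the right stands an isomer of the starting triazole, in which N6 bears the methyl group and N5 carries no substituent.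

Measured from the minimum at the reactant end of the path, the two barriers share one level, B3LYP-D3(BJ)/def2-SVP, which also gave geometries and harmonic frequencies; the gas counts as ideal, 1 atm, 298.15 K; in this class one molecule passes through the saddle point. From electronic to Gibbs free energy a barrier adds three changes: zero-point energy, thermal enthalpy, and entropy times minus the temperature. This step's barrier goes from 66.8 kcal/mol in electronic energy to 65.4 kcal/mol in free energy: by -1.4 kcal/mol. 49 steps counted for the class: a median correction of -1.8 kcal/mol, four in five between -3.2 kcal/mol and -1.0 kcal/mol; this step's correction lies inside that range. Taking 1.8 kcal/mol off the electronic barrier of each of these steps gave the one in free energy to within 1.4 kcal/mol in at least four cases in five: the margin to keep. What the median correction gives here, 65.0 kcal/mol, misses the computed 65.4 kcal/mol by 0.4 kcal/mol: inside the margin.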